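`Br/[CH:1]=[CH:9]/[CH:7]=[CH2:8].O=C1CC[CH:6]=[C:3]1Br>>O=C1CC[C@@H:6]2[C@H:1](Br)[CH:9]=[CH:7][CH2:8][C@:3]12Br`

`Br/[CH:1]=[CH:9]/[CH:7]=[CH2:8].C[C:3]1=[CH:6]CCC1=O>>C[C@:3]12C(=O)CC[C@H:6]1[C@@H:1](Br)[CH:9]=[CH:7][CH2:8]2`

As drawn, from left to right, either reaction is a Diels-Alder reaction.

The single change between the two structures lies on C3 of the five-membered ring: the bromo member carries a bromine atom there, the methyl member a methyl group. This varied group stands directly on an atom that gains a bond. The diene is the same in both reactions, a chain of C1, C9, C7 and C8 with a bromine atom on C1 and a methylene end at C8. The partner is a cyclopentenone, whose ring double bond joins C3, next to the ketone carbon, to the ring carbon C6. In both reactions C8-C3 forms and C1-C6 forms, and no bond breaks. C3-C6 drops to a single bond, as do C9-C1 and C8-C7, while C7-C9 rises to a double bond. Each product is a bicyclic ketone: a new six-membered ring of C1, C9, C7, C8, C3 and C6 is fused to the five-membered ring at the atoms C3 and C6. The new ring has bromine on C1 and its one double bond between C7 and C9. Its fusion carbon C3 keeps the varied group.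

A barrier means, for both members, the height above the separated molecules; no lower barrier is named where the two lie within 1.0 kcal/mol; electronic energy and the level B3LYP-D3(BJ)/def2-SVP apply to every barrier here; each structure is the one optimised in the gas phase, with the solvent model added by a single-point calculation. In the gas phase, the bromo member has a barrier of 12.5 kcal/mol and the methyl member one of 14.2 kcal/mol; the bromo member's is the lower by 1.7 kcal/mol. The bromo member comes to a barrier of 13.5 kcal/mol in a conductor-like polarizable continuum model of acetonitrile, the methyl member to one of 14.6 kcal/mol; between the two lies a gap of 1.1 kcal/mol, the bromo member being the lower. The bromo member's barrier moves by +1.0 kcal/mol from the gas phase to the conductor-like model of acetonitrile, the methyl member's by +0.4 kcal/mol; the gap between the two, counted as the methyl member's barrier less the bromo member's, changes from +1.7 kcal/mol to +1.1 kcal/mol, by 0.6 kcal/mol. Among 3,459 counted pairs that 3,704 reactions of the class form, a gap moves by 0.4 kcal/mol in the median where a barrier moves by 0.8 kcal/mol (sizes alone), and by 1.0 kcal/mol or less in eight pairs of ten; counted over the 2,014 pairs whose gap is called in the gas phase: the same order in the conductor-like model of acetonitrile in 1,714, the other order in 3, too close to call in 297; this pair is among those counted. Should a further pair of this class come up, the estimate of the gap in the conductor-like model of acetonitrile is the gap in the gas phase, to within 1.0 kcal/mol in eight cases of ten; a barrier by itself moves by 0.8 kcal/mol in the median, at least twice as far as a gap (0.4 kcal/mol); these numbers are on the change of medium alone, not on how true the continuum model is. Here the gap moves by 0.6 kcal/mol, which is within the allowance of 1.0 kcal/mol; the bromo member has the lower barrier in the gas phase and in the conductor-like model of acetonitrile alike: the order holds.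

How often such an estimate holds was counted on some computed cases of the class; for further cases it may hold less often.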